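`COC(=O)C[C@:2]12[N:1]=[N:6][C@H:10]([N:11]=[N:3]1)[C:5](C)=[CH:9]2`

Start with the reacting carbons: C2 carries a methylene capped by the methyl ester group, C10 carries a hydrogen, and of their neighbours C5 has a methyl group and C9 a hydrogen. The step as drawn: `COC(=O)C[C@:2]12[N:1]=[N:6][C@H:10]([N:11]=[N:3]1)[C:5](C)=[CH:9]2>>COC(=O)C[c:2]1[n:1][n:6][cH:10][c:5](C)[cH:9]1.[N:11]#[N:3]`. The step drawn here, read from left to right, is a retro-Diels-Alder loss of dinitrogen from the bicyclic adduct of an azine and an alkyne. The reactant is a cage with C2 and C10 as bridgeheads, tied together by three two-atom bridges: N1-N6, N3-N11 and C9-C5, each drawn double. The bridge that leaves is N3-N11. C2-N3 and N11-C10 break, two bonds in all, and none forms. N3-N11 ends up as the triple bond of dinitrogen, the second product. What remains is a newly aromatic six-membered ring of C2, N1, N6, C10, C5 and C9, with its two nitrogens adjacent. C2-N1, C2-C9, C10-N6 and C10-C5, single in the reactant, gain double-bond character, while N1-N6 and C9-C5 take on single-bond character. C2 and C10, each bonded to four atoms in the reactant, are each bonded to three in the product. Counted from the reactant at its lowest located minimum: electronic energies, gas phase, geometries from B3LYP-D3(BJ)/def2-SVP throughout. 1.0 kcal/mol at B3LYP-D3(BJ)/def2-SVP, 1.9 kcal/mol at ωB97M-V/def2-TZVP: this step's barrier moves by +0.9 kcal/mol between the two. Among the 54 steps of its class computed alike the median move is +0.9 kcal/mol; between +0.7 kcal/mol and +1.1 kcal/mol lie eight of ten: this step lies inside that span. The barrier at ωB97M-V/def2-TZVP of a next step computed alike is estimated by its barrier at B3LYP-D3(BJ)/def2-SVP with the class's median added, give or take 0.2 kcal/mol: in eight of ten cases or more a counted step stayed within the allowance. Left as they are, this step's two barriers are 0.9 kcal/mol apart; the sum with the median is 1.9 kcal/mol, 0.0 kcal/mol the distance left: within the allowance. This step is one of the 54 steps counted.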